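`C=CC[N:3]=[N+:2]=[N-:1].FC(F)(F)OC[C:9]#[CH:6]>>C=CC[n:3]1[n:2][n:1][cH:6][c:9]1COC(F)(F)F`

`C=CC[N:3]=[N+:2]=[N-:1].COCC[C:9]#[CH:6]>>C=CC[n:3]1[n:2][n:1][cH:6][c:9]1CCOC`

The two reactions shown share their class: either one, taken from left to right as drawn, is a 1,3-dipolar cycloaddition of an azide to an alkyne.

Both members have the same allyl azide on the left-hand side, with its chain of three nitrogens, N3, N2 and N1; N3 is the one bonded to the allyl group. The partner on the left is a terminal alkyne in each case: C6 carries the hydrogen and C9 carries the side chain. On the right-hand side of each reaction stands a single molecule with a five-membered triazole ring made up of N3, N2, N1, C6 and C9. The right-hand side has two bonds that the left-hand side lacks: N3-C9 forms and N1-C6 forms. No pair of atoms bonded on the left is parted on the right. C9-C6 is a triple bond on the left and a ring bond on the right, and N2 and N1, charged on the left, are uncharged on the right.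

The trifluoromethoxy member carries a trifluoromethoxy group where the methoxymethyl member carries a methoxymethyl group. On the left-hand side, that group is bonded to a methylene carbon attached to C9, with this one methylene between the group and C9. On the right-hand side, the group sits on that same methylene, now attached to the ring at C9, the ring atom bonded to N3.

Reactants and products keep their gas-phase structures, and the solvent model is applied to these in a single-point calculation; one definition serves both members: right-hand side less left-hand side, taken between the separate, relaxed molecules of the two sides; reaction energies are ranked with their signs, the more negative being the lower, and not ranked at 1.0 kcal/mol or less apart; the reaction energies compared are electronic ones, from the single level B3LYP-D3(BJ)/def2-SVP.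

In the gas phase the reaction energy of the trifluoromethoxy member is -79.4 kcal/mol and that of the methoxymethyl member -76.2 kcal/mol; the difference comes to 3.2 kcal/mol, and the lower value belongs to the trifluoromethoxy member.

The trifluoromethoxy member has a reaction energy of -80.1 kcal/mol in a conductor-like polarizable continuum model of acetonitrile, the methoxymethyl member one of -78.6 kcal/mol: the trifluoromethoxy member is lower in reaction energy by 1.5 kcal/mol.

The methoxymethyl member's reaction energy less the trifluoromethoxy member's equals the energy of an exchange on paper, in which the methoxymethyl member's reaction runs forwards and the trifluoromethoxy member's backwards.

The shifts from the gas phase to the conductor-like model of acetonitrile are -0.7 kcal/mol (the trifluoromethoxy member) and -2.4 kcal/mol (the methoxymethyl member); the difference between the two changes by 1.7 kcal/mol, from +3.2 kcal/mol to +1.5 kcal/mol.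

The count for this class covers 420 pairs built from 327 reactions: a pair's difference changes by a median of 0.4 kcal/mol, against 1.2 kcal/mol for a reaction energy alone, both as sizes; in eight pairs out of ten the change is 1.0 kcal/mol or less; 264 pairs can be ranked in the gas phase, and in the conductor-like model of acetonitrile the ranking is unchanged in 215, reversed in 1 and lost, as too close, in 48; this pair was itself counted.

Looking ahead to the next pair of this class, the difference in the conductor-like model of acetonitrile can be put equal to the one in the gas phase, a rule that is off by 1.0 kcal/mol or less eight times out of ten; in 215 of the 264 ranked pairs the lower member stays the same; the 0.4 kcal/mol of a difference compares with 1.2 kcal/mol for a reaction energy on its own: at least double; the accuracy of the continuum model is not what these counts test.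

Carried over unchanged, this pair's difference would be off by 1.7 kcal/mol, outside the 1.0 kcal/mol allowed; and the trifluoromethoxy member keeps the lower reaction energy from the gas phase to the conductor-like model of acetonitrile.

How often such an estimate holds was counted on some computed cases of the class; for further cases it may hold less often.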